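In `C[CH2:5][OH:9].C[C@@H](Cl)[CH:4]=[O:6]>>C[CH:5]=[O:9].C[C@@H](Cl)[CH2:4][OH:6]`, the carbon C5 of ethanol carries a methyl group, the hydroxyl oxygen O9, the hydrogen H5 and one further hydrogen, while the aldehyde carbon C4 of `C[C@@H](Cl)[CH:4]=[O:6]` is double-bonded to O6 and stands next to a carbon bearing a chlorine, a methyl group and a hydrogen. The step drawn here, read from left to right, is an uncatalysed transfer of two hydrogens from an alcohol to a carbonyl group. The hydrogen H5 leaves C5 and passes to C4: H5-C5 breaks and H5-C4 forms. The hydrogen H9 leaves O9 and passes to O6: O9-H9 breaks and H9-O6 forms. C5-O9 rises to a double bond, and the product from ethanol is acetaldehyde, `C[CH:5]=[O:9]`. C4-O6 drops to a single bond, and C4 now carries the former H5 beside its own hydrogen, with O6 as a hydroxyl oxygen, in the alcohol `C[C@@H](Cl)CO`. All barriers rest on electronic energies from B3LYP-D3(BJ)/def2-SVP; no structure was relaxed in a solvent model: each such model acts on the gas-phase geometries as they are; every barrier is taken from the separated molecules. This step has a barrier of 16.2 kcal/mol in the gas phase and one of 18.6 kcal/mol in a conductor-like polarizable continuum model of acetonitrile; that makes a shift of +2.4 kcal/mol. Across the 249 steps counted in this class, the same change of medium shifts the barrier by +2.4 kcal/mol in the median, and by +1.7 kcal/mol to +3.0 kcal/mol in eight of ten; this step belongs to those counted and lies within that span. With a further step of the class in view, to get the barrier in the conductor-like model of acetonitrile, add 2.4 kcal/mol to the one in the gas phase; the margin on that is 0.7 kcal/mol, the span's greatest distance from the median; that margin is on the change of medium alone. Put to this step, the rule gives 16.2 kcal/mol plus 2.4 kcal/mol, or 18.6 kcal/mol: to the tenth the barrier computed in the conductor-like model of acetonitrile; had nothing been added, 2.4 kcal/mol would lie between the two. On the same geometries the more reliable ωB97M-V/def2-TZVP gives this step a gas-phase barrier of 25.2 kcal/mol.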